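Which bonds between labelled atoms have to be made and broken in `CO[C:8]1=[C:9](C(F)(F)F)[O:5][C:10](=[O:4])[C:1]1=[O:2]>>CO[C:8]([C:9](C(F)(F)F)=[O:5])=[C:1]=[O:2].[C-:10]#[O+:4]`?

The step drawn here, read from left to right, is a loss of carbon monoxide from a furan-2,3-dione to an alpha-oxoketene.

Two bonds break, O5-C10 and C10-C1, and no bond forms between atoms that were apart. Both broken bonds end at C10. That carbon departs with O4 as its one remaining partner. Every other change on the drawn structures is a change of bond order between atoms that stay joined.

What does the starting molecule look like around these bonds? It has a five-membered ring of C8, C9, O5, C10 and C1, with O5 as the one ring oxygen. C10 lies between O5 and C1 and carries O4 by a double bond. C1 lies between C10 and C8 and carries O2 by a double bond. C8 and C9 share the ring's carbon-carbon double bond.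

What sits on the remaining ring atoms? C8 bears the methoxy group and C9 bears the trifluoromethyl group, next to O5. Neither group takes part in the bond changes, and each stays on its carbon.

What is new in the products? The ring is gone, and the larger product is an open chain. O5-C9 rises to a double bond, which makes C9 a ketone carbon. C8-C9 drops to a single bond. C1-C8 rises to a double bond, and C1-O2 is drawn double on both sides, which places C8, C1 and O2 in the ketene row. C10-O4 rises to a triple bond in carbon monoxide, drawn with a formal negative charge on C10 and a formal positive charge on O4.

On geometries from B3LYP-D3(BJ)/def2-SVP throughout: electronic energies in the gas phase, with barriers from the reactant at its lowest located minimum.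

At B3LYP-D3(BJ)/def2-SVP this step's barrier is 29.5 kcal/mol, at B3LYP-D3(BJ)/def2-TZVP 25.5 kcal/mol: a move by -4.0 kcal/mol.

Its class, 219 steps computed alike, has a median of -3.4 kcal/mol for that change, with eight of ten from -4.3 kcal/mol to -2.9 kcal/mol: this step lies inside that span.

What to allow for on a next step of this class computed alike: 0.9 kcal/mol around the barrier at B3LYP-D3(BJ)/def2-SVP with the class's median added, as in eight of ten or more of these steps.

This step's own sum, 26.1 kcal/mol, misses its barrier at B3LYP-D3(BJ)/def2-TZVP by 0.6 kcal/mol: within the allowance.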